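Question: for the rearrangement `[H]/N=[C:1](CO)\[O+:8]=[C-:5]\[H]>>[H]/N=[C:1](/CO)[CH:5]=[O:8]`, how high is the barrier at each level of theory applied to it, and what does each change of level do to it?

One bond has to be made and one has to be given up. C1-C5 forms, and C1-O8 breaks. In the reactant `[H]/N=[C:1](CO)\[O+:8]=[C-:5]\[H]`, C1 carries the imine nitrogen, the hydroxymethyl group and O8. O8 is drawn with a positive formal charge and is doubly bonded to C5, which is drawn with a negative formal charge and holds a single hydrogen. In the product `[H]/N=[C:1](/CO)[CH:5]=[O:8]`, C1 keeps its imine nitrogen and its hydroxymethyl group but is now attached to C5, and C5 with O8 and its hydrogen makes up an aldehyde group. The formal charges are gone. The fragment made of C5 and O8 has changed the atom through which it is attached to C1.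

All three reacting atoms take part at once, so at the saddle point C1, C5 and O8 form a ring of three atoms. The saddle point and the minima on both sides of it were optimised at B3LYP-D3(BJ)/def2-SVP in the gas phase. Every other level named below is a single point on those geometries.

Three things are open. What does the dispersion term do to this barrier? What does each of the two levels with another basis set do to it? What is the energy difference between the two ends of the path?

The convention comes before any energy: what follows is electronic energy at B3LYP-D3(BJ)/def2-SVP in the gas phase wherever nothing else is named, with each barrier counted from the minimum at the reactant end of the path.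

The dispersion term is taken by itself: at B3LYP-D3(BJ)/def2-SVP, in electronic energy, the D3(BJ) dispersion term moves the barrier, counted from the minimum at the reactant end of the path, by 0.2 kcal/mol, which counts as about the same.

Next come the two single-point levels, each set against the level of the geometry. For one of them, in electronic energy in the gas phase, the change from B3LYP-D3(BJ)/def2-SVP to M06-2X/def2-TZVP//B3LYP-D3(BJ)/def2-SVP raises the barrier, counted from the minimum at the reactant end of the path, by 1.3 kcal/mol. For the other, in electronic energy in the gas phase, the change from B3LYP-D3(BJ)/def2-SVP to ωB97M-V/def2-TZVP//B3LYP-D3(BJ)/def2-SVP raises the barrier, counted from the minimum at the reactant end of the path, by 1.3 kcal/mol.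

With the shifts stated, the barriers themselves can be set out in the same order of levels: the barrier in electronic energy above the minimum at the reactant end of the path in the gas phase, always with the saddle point and the minima on both sides as optimised at B3LYP-D3(BJ)/def2-SVP, comes to 23.6 kcal/mol at B3LYP-D3(BJ)/def2-SVP, 23.4 kcal/mol at B3LYP/def2-SVP, 24.9 kcal/mol at M06-2X/def2-TZVP and 24.9 kcal/mol at ωB97M-V/def2-TZVP.

The reaction energies are a separate matter and are taken level by level in that order again. The geometry's own level yields a -61.9 kcal/mol reaction energy in electronic energy between the minima at the two ends of the path at B3LYP-D3(BJ)/def2-SVP in the gas phase. Leaving out the dispersion term gives a -61.6 kcal/mol reaction energy in electronic energy between the minima at the two ends of the path at B3LYP/def2-SVP//B3LYP-D3(BJ)/def2-SVP in the gas phase. The third level has a -58.0 kcal/mol reaction energy in electronic energy between the minima at the two ends of the path at M06-2X/def2-TZVP//B3LYP-D3(BJ)/def2-SVP in the gas phase. The fourth level comes out with a -58.5 kcal/mol reaction energy in electronic energy between the minima at the two ends of the path at ωB97M-V/def2-TZVP//B3LYP-D3(BJ)/def2-SVP in the gas phase.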